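`C[c:4]1[cH:6][cH:5]c(=O)o[cH:9]1.c1coc([C:8]#[CH:2])n1`

Notes to self, pyrone plus alkyne. Start with what sits where. In the pyrone ring, C5 carries a hydrogen and is bonded to the carbonyl carbon, while C9 carries a hydrogen and is bonded to the ring oxygen. C4, next to C9, bears the methyl group, and C6 links C4 to C5. On the alkyne, C8 bears the oxazole ring and C2 is the terminal carbon with its hydrogen.

The step as drawn: `C[c:4]1[cH:6][cH:5]c(=O)o[cH:9]1.c1coc([C:8]#[CH:2])n1>>C[C:4]1=[CH:6][C@H:5]2C(=O)O[C@@H:9]1[C:8](c1ncco1)=[CH:2]2`.

The step drawn here, read from left to right, is a Diels-Alder reaction of a 2-pyrone with an alkyne.

Two bonds form, C5-C2 and C9-C8. C5 and C9 become bridgeheads, joined three ways: through the carbonyl carbon and the ring oxygen, through C6 and C4, and through C2 and C8. As drawn, C5-C6 and C4-C9 drop to single bonds, C6-C4 rises to a double bond, and C2-C8 is drawn double in the product.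

From the structures alone, what should happen? The forecaster reasoned that both bonds would close in one stage through a single transition state, with no intermediate. It argued that the oxazole ring would polarise the alkyne and leave C2 as its electron-poor end. One would then expect C5-C2 to change before C9-C8, since C9-C8 would form at the substituted alkyne carbon. The forecaster judged the alkyne a moderately activated partner, and it expected the climb from the complex to stay below that of an unactivated pair. The forecaster concluded that the transition state would be central, with both bonds partly formed.

Now the path itself. What follows is electronic energy at B3LYP-D3(BJ)/def2-SVP in the gas phase wherever nothing else is named, with each barrier counted from the complex of the two partners. The bond orders are of Wiberg's kind, in the IAO basis and the charges are IAO charges.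

The blind forecast that the path would run in one stage holds: along the path the bonds change in one stage.

Where does the transition state lie? The transition state lies at 41% of the stretch of the path in which the bonds change. The blind forecast that the transition state would be central does not hold: judged by how far the bond changes have come at the transition state, 32% on average (under 40% early, over 60% late), the transition state is early; the per cent of the stretch says where it lies on the way, which is another measure.

How high is the barrier? The calculation gives a barrier of 24.5 kcal/mol in electronic energy above the complex of the two partners at ωB97M-V/def2-TZVP//B3LYP-D3(BJ)/def2-SVP in the gas phase. On the path itself the climb comes out as a barrier of 21.9 kcal/mol in electronic energy above the complex of the two partners at B3LYP-D3(BJ)/def2-SVP in the gas phase. The blind forecast of 27.0 kcal/mol for the barrier in electronic energy above the complex of the two partners at B3LYP-D3(BJ)/def2-SVP in the gas phase came out 5.1 kcal/mol too high.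

Do C5-C2 and C9-C8 change together or one after the other? The blind forecast that C5-C2 would change before C9-C8 along the path stays open: the calculation does not settle it. Bond by bond, C5-C2 is half changed at 54% of the stretch of the path in which the bonds change, and C9-C8 is half changed at 52% of that stretch.

Next, the atoms to look at are C5 and C2, then C9 and C8. At 50% of the stretch of the path in which the bonds change the electronic energy at B3LYP-D3(BJ)/def2-SVP in the gas phase is 20.5 kcal/mol above the complex of the two partners, with C5-C2 at 2.17 Å (bond order 0.44), C9-C8 at 2.11 Å (0.45). Next, at 99% of that stretch the energy is -22.6 kcal/mol, with C5-C2 at 1.64 Å (bond order 0.93), C9-C8 at 1.59 Å (0.93).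

At 99% of that stretch the path is not yet at its end: the energy there lies 14.6 kcal/mol above the minimum at the product end of the path. The step has a reaction energy in electronic energy between the minima at the two ends of the path at B3LYP-D3(BJ)/def2-SVP in the gas phase that comes to -37.2 kcal/mol.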